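In `CC(=O)N(C)[C@H]1C[C@@:3]2(C)[N:7]=[N:2][C@@H:1]1[N:9]=[N:4]2>>CC(=O)N(C)[C@H]1C[C:3](C)=[N:7][N:2]=[CH:1]1.[N:9]#[N:4]` two bonds have to break, C3-N4 and N9-C1, and the drawing has none to make. Reading the starting material off the drawing: C3 and C1 are tied to each other by three links. One link is N7 and N2, double-bonded to each other; another is N9 and N4, double-bonded as well; the third is two carbons, a methylene on the C3 side and a methine on the C1 side. C3 carries a methyl group, C1 a hydrogen. The methine next to C1 carries an amide nitrogen, and that nitrogen bears a methyl and an acetyl group. N4 and N9 leave as a free dinitrogen molecule, and N4-N9 rises to a triple bond. In the remaining framework, C3-N7 rises to a double bond, C1-N2 rises to a double bond, and N2-N7 drops to a single bond. The organic product is a six-membered ring of four carbons and two neighbouring nitrogens.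

We have computed 49 reactions of this reaction's class ourselves and counted them into a card (the numbers of one class's reactions, counted together); as drawn, each of them is a retro-Diels-Alder loss of dinitrogen from the bridged adduct of an azine and an alkene or allene; all of them start from the adduct of 3-methyl-1,2,4,5-tetrazine, pyridazine or a 1,2,4-triazine, and a monosubstituted alkene, an (E)-1,2-disubstituted alkene, a 1,1-disubstituted or trisubstituted alkene, or a cyclopropene; each holds 14 to 17 non-hydrogen atoms in all. The setting: electronic energy, ωB97M-V/def2-TZVP//B3LYP-D3(BJ)/def2-SVP, the gas phase; a barrier is measured from the minimum at the reactant end of the path. The card's barriers: median 11.2 kcal/mol; eight in ten from 9.3 kcal/mol to 12.3 kcal/mol. With each member left out in turn, the median of the others misses its barrier by 1.3 kcal/mol on the mean and comes within two kcal/mol for 88% of them. The estimate for this reaction is 10.9 kcal/mol: the median of the members beside it. Computed for this reaction itself, the barrier is 12.1 kcal/mol. This barrier lies inside the span in which eight of ten of the card's barriers lie. The estimate came out 1.2 kcal/mol too low, a miss about as large as the card's mean error of 1.3 kcal/mol. For the two breaking bonds the card keeps two counts: one of the shorter and one of the longer in each reaction; at the saddle point, eight of ten of the card's reactions show the shorter breaking bond (N9-C1 here) at 1.77 Å to 1.82 Å; estimate 1.80 Å, calculation 1.78 Å; eight of ten of the card's reactions show the longer breaking bond (C3-N4 here) at 1.81 Å to 1.86 Å; estimate 1.83 Å, calculation 1.84 Å.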